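Which groups sit on and next to the reacting atoms of `CC(C)[CH2:3][C:2]1([N+:1](=[O:4])[O-:5])CCC1>>CC(C)[CH:3]=[C:2]1CCC1.[N:1](=[O:4])[OH:5]`? C2 is a ring carbon that bears the nitro group through N1. C3 is the methylene carbon next to it, and it bears H3, one further hydrogen and an isopropyl group.

The step drawn here, read from left to right, is a five-centre loss of nitrous acid from a nitroalkane.

What is the left side? It is one neutral molecule, `CC(C)[CH2:3][C:2]1([N+:1](=[O:4])[O-:5])CCC1`. Its ring holds four carbon atoms. Within its nitro group, N1 has a formal positive charge, O4 is joined to N1 by a double bond, and O5 is joined to N1 by a single bond and has a formal negative charge.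

What is the right side? It is two neutral molecules. One is the alkene `CC(C)[CH:3]=[C:2]1CCC1`, in which C3, with its isopropyl group and one hydrogen, is doubly bonded to the ring carbon C2. The other is `[O:4]=[N:1][OH:5]`, in which N1 has a double bond to O4 and a single bond to O5, and O5 bears the former H3. Neither molecule has a formal charge.

Which bonds differ between the two sides? H3 passes from C3 to O5: H3-C3 breaks and H3-O5 forms. C2-N1 breaks, and N1 leaves with both oxygen atoms. C3-C2 rises to a double bond.

The geometries come from B3LYP-D3(BJ)/def2-SVP and stay the same at both levels; the energies are electronic, in the gas phase; by reaction energy is meant the difference between the separate, relaxed molecules of the two sides. From B3LYP-D3(BJ)/def2-SVP to ωB97M-V/def2-TZVP this step's reaction energy goes from 29.3 kcal/mol to 24.3 kcal/mol; that is a shift of -5.0 kcal/mol. Among the 94 steps counted for this class, the shift has a median of -5.3 kcal/mol, eight of ten from -6.1 kcal/mol to -4.4 kcal/mol; not among those counted, this step lies inside that span. On a further step of the class, the estimate of the reaction energy at ωB97M-V/def2-TZVP is the value at B3LYP-D3(BJ)/def2-SVP less 5.3 kcal/mol; 0.9 kcal/mol is the margin, as far as that span reaches from the median; what the margin covers is the shift's spread among the counted steps, not the error of either level. For this step the rule yields 29.3 kcal/mol less 5.3 kcal/mol, that is 24.0 kcal/mol, against 24.3 kcal/mol at ωB97M-V/def2-TZVP; the two values lie 0.3 kcal/mol apart, inside the margin; the rule aside, 5.0 kcal/mol separates the value at B3LYP-D3(BJ)/def2-SVP from the value at ωB97M-V/def2-TZVP.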